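In `C[N+:3](=[CH2:7])[N-:4]C(=O)C(F)(F)F.C[C:6](C)=[CH2:8]>>C[N:3]1[CH2:7][CH2:8][C:6](C)(C)[N:4]1C(=O)C(F)(F)F`, the bonds to be made are C7-C8 and N4-C6, and the bonds to lose their double character are C7-N3 and C8-C6. As drawn, from left to right, this step is a 1,3-dipolar cycloaddition of an azomethine imine to an alkene. The azomethine imine `[CH2:7]=[N+:3](C)[N-:4]C(=O)C(F)(F)F` offers a chain of three reacting atoms. At one end stands the methylene carbon C7, double-bonded to N3. N3, in the middle, carries the formal positive charge and a methyl group. At the other end stands N4, which carries the formal negative charge and a trifluoroacetyl group, attached through its carbonyl carbon. The alkene `[CH2:8]=[C:6](C)C` has two different ends: C8 is a methylene carbon, and C6 bears two methyl groups. The methylene carbon C8 bonds to the methylene carbon C7, and C6 bonds to N4. C7-N3 drops to a single bond, and C8-C6 drops to a single bond. The product `C[N:3]1[CH2:7][CH2:8][C:6](C)(C)[N:4]1C(=O)C(F)(F)F` contains a new saturated five-membered ring of N3, C7, C8, C6 and N4, and it has no formal charges; C6 now bears N4 beside its two methyl groups. Gas phase, electronic energies, barriers from the separated molecules; the geometries come from B3LYP-D3(BJ)/def2-SVP. +7.3 kcal/mol: by so much this step's barrier moves from B3LYP-D3(BJ)/def2-SVP, 2.4 kcal/mol, to ωB97M-V/def2-TZVP, 9.7 kcal/mol. The moves of 339 steps computed alike in its class have the median +5.8 kcal/mol; between +4.4 kcal/mol and +7.4 kcal/mol fall eight of ten moves: this step lies inside that span. The ωB97M-V/def2-TZVP barrier of a next step computed alike is estimated from its B3LYP-D3(BJ)/def2-SVP barrier by adding the class's median, and 1.6 kcal/mol is the allowance: it held in eight of ten or more of these steps. By themselves this step's two barriers differ by 7.3 kcal/mol; the sum with the median is 8.2 kcal/mol, 1.5 kcal/mol the distance left: within the allowance. The 339 steps counted do not include this step.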